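`O=c1o[c:6](C(F)(F)F)[cH:5][cH:1][cH:4]1.OC[C:9]#[CH:2]>>O=C1O[C@@:6]2(C(F)(F)F)[CH:5]=[CH:1][C@@H:4]1[CH:2]=[C:9]2CO`

`O=c1o[c:6](-c2ccccc2)[cH:5][cH:1][cH:4]1.OC[C:9]#[CH:2]>>O=C1O[C@:6]2(c3ccccc3)[CH:5]=[CH:1][C@H:4]1[CH:2]=[C:9]2CO`

Read from left to right, both reactions drawn here are of one class: each is a Diels-Alder reaction of a 2-pyrone with an alkyne.

The single change between the two structures is the group on C6 of the pyrone: the trifluoromethyl member carries a trifluoromethyl group there, the phenyl member a phenyl group. The pyrone is a six-membered unsaturated lactone, whose ring holds one oxygen, a carbonyl carbon beside it, and four other carbons. Those four run C6, C5, C1, C4 around the ring, with C6 bonded to the ring oxygen and C4 to the carbonyl carbon. The partner is the same molecule in both members: a terminal alkyne with a hydroxymethyl group on C9 and a hydrogen on C2. In both members two bonds form, C4-C2 and C6-C9, and no bond breaks as drawn. C5-C6 and C4-C1 each drop to a single bond, C1-C5 rises to a double bond, and C2-C9 goes from a triple to a double bond. The varied group therefore sits directly on C6, an atom that gains a bond. Each product is a bicyclic lactone with C6 and C4 as its bridgeheads. Three bridges of two atoms each join them: C5 and C1, C9 and C2, and the ring oxygen with the carbonyl carbon. The hydroxymethyl group stands on C9, next to the bridgehead C6 that bears the varied group.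

All barriers here are electronic energies in the gas phase; for either member a barrier is the height above the separated molecules; which barrier is the lower is said only for gaps over 1.0 kcal/mol; one set of geometries, from B3LYP-D3(BJ)/def2-SVP, serves both levels.

At B3LYP/def2-SVP the calculation gives 26.5 kcal/mol for the trifluoromethyl member and 28.7 kcal/mol for the phenyl member: the two lie 2.2 kcal/mol apart, and the trifluoromethyl member has the lower barrier.

The trifluoromethyl member's barrier stands at 17.2 kcal/mol and the phenyl member's at 17.9 kcal/mol at B3LYP-D3(BJ)/def2-SVP, a gap of 0.7 kcal/mol: too close to call.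

Set against B3LYP/def2-SVP, B3LYP-D3(BJ)/def2-SVP moves the trifluoromethyl member's barrier by -9.3 kcal/mol and the phenyl member's by -10.8 kcal/mol; the gap between the two, counted as the phenyl member's barrier less the trifluoromethyl member's, changes from +2.2 kcal/mol to +0.7 kcal/mol, by 1.5 kcal/mol.

For the 533 pairs counted in this class, which 315 reactions make up, the sizes of the moves have these medians: 9.3 kcal/mol for a barrier, 0.9 kcal/mol for a gap; for eight of ten gaps the move is 2.0 kcal/mol or less; the order that is called at B3LYP/def2-SVP, in 329 pairs, stands at B3LYP-D3(BJ)/def2-SVP in 238, is turned round in 6 and is too close to call in 85; this pair is among those counted.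

Turning to a further pair of the class, the gap at B3LYP-D3(BJ)/def2-SVP is usually found within 2.0 kcal/mol of the gap at B3LYP/def2-SVP; the barriers themselves move at least twice as far: 9.3 kcal/mol in the median against 0.9 kcal/mol; these numbers are on the change of level alone, not on how true either level is.

This pair's own move of the gap, 1.5 kcal/mol, lies within the 2.0 kcal/mol of eight in ten; the trifluoromethyl member has the lower barrier at B3LYP/def2-SVP; at B3LYP-D3(BJ)/def2-SVP the two are too close to call.

How often such an estimate holds was counted on some computed cases of the class; for further cases it may hold less often.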